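Bonds to make and break in `N[C@@H:6]([CH:5]=O)[C@@H:9](O)[CH3:4]>>N/[CH:6]=[CH:9]/O.O=[CH:5][CH3:4]`: C4-C5 forms, C9-C4 breaks and C6-C5 breaks. By its class are meant the steps of two public data sets, computed anew, that share its pattern of bonds formed, broken and changed in order between the same elements.

The reactant `[CH3:4][C@H:9](O)[C@@H:6](N)[CH:5]=O` is an open chain of four carbons, which I read from the aldehyde end as C5, C6, C9, C4. C5 is the aldehyde carbon: it bears one hydrogen and a double bond to oxygen. C6 carries the amino group and one hydrogen, C9 carries the hydroxyl group and one hydrogen, and C4 is the terminal methyl group. The amino and hydroxyl groups stand on neighbouring carbons, and C6 and C9 are both stereocentres. Nothing in the drawn structures bears a formal charge.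

One molecule gives two here. The methyl carbon C4 parts from C9 and ends up on C5, while C5 parts from C6. At the saddle point, the reacting atoms C4, C5, C6 and C9 form a ring of four atoms. No hydrogen changes its partner in this step: each one stays on the atom that bears it in the reactant. The aldehyde oxygen keeps its double bond to C5, and the nitrogen and the hydroxyl oxygen keep their carbons.

New in `[CH3:4][CH:5]=O`, acetaldehyde, is the C4-C5 bond: C5 now bears the methyl group. In `N/[CH:6]=[CH:9]/O`, C9-C6 rises to a double bond, with the amino group on C6 and the hydroxyl group on C9 drawn trans across it, and both stereocentres are gone.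

The geometries come from B3LYP-D3(BJ)/def2-SVP; the barriers, electronic energies in the gas phase, count from the minimum at the reactant end of the path. From B3LYP/def2-SVP to B3LYP-D3(BJ)/def2-SVP this step's barrier goes from 79.7 kcal/mol to 79.4 kcal/mol: by -0.3 kcal/mol. That move has a median of -0.5 kcal/mol in its class (413 steps computed alike) and runs from -1.3 kcal/mol to +0.1 kcal/mol in eight of ten: this step lies inside that span. A small median move, -0.5 kcal/mol: what counts on a next step of this class computed alike is the allowance, 0.8 kcal/mol around the barrier at B3LYP/def2-SVP with the median added: it held in eight of ten or more of these steps. For this step the sum is 79.2 kcal/mol and the barrier at B3LYP-D3(BJ)/def2-SVP 79.4 kcal/mol: 0.2 kcal/mol apart, within the allowance; taken as it is, the barrier at B3LYP/def2-SVP misses that at B3LYP-D3(BJ)/def2-SVP by 0.3 kcal/mol; this step is one of the 413 steps counted.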